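`C/[CH:1]=[CH:3]/[CH:7]=[CH2:4].C=C[CH:5]=[O:8]`

What can be read off the drawings before anything is computed? Each member joins a diene to the unsaturated aldehyde `C=CC=O`, and each diene carries one group on its end carbon C1. That group is methyl in `[CH2:4]=[CH:7]/[CH:3]=[CH:1]/C`, acetoxy in `[CH2:4]=[CH:7]/[CH:3]=[CH:1]/OC(C)=O`, acetyl in `[CH2:4]=[CH:7]/[CH:3]=[CH:1]/C(C)=O` and methoxy in `[CH2:4]=[CH:7]/[CH:3]=[CH:1]/OC`. Methoxy and acetoxy are attached to C1 through an oxygen atom, while methyl and acetyl are attached through a carbon atom. Acetoxy and acetyl each bring a carbonyl of their own. The other end of the diene, C4, bears only hydrogens. The same labels serve all four members, and the methyl member shows them: `C/[CH:1]=[CH:3]/[CH:7]=[CH2:4].C=C[CH:5]=[O:8]>>C=C[C@@H:5]1[CH2:4][CH:7]=[CH:3][C@H:1](C)[O:8]1`. Two bonds form, C4-C5 and C1-O8. C5-O8 drops to a single bond, C7-C3 rises to a double bond, and C4-C7 and C3-C1 drop to single bonds. The varied group therefore sits directly on a reacting atom, the one that takes up O8. At the transition state the reacting atoms form a ring of six atoms.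

What should such a group do to the barrier? The forecaster reasoned that C4 would attack the electrophilic carbonyl carbon C5. The forecaster expected that the barrier would fall as the group on C1 became a better electron donor and rise as it became an acceptor. The forecaster reasoned that the oxygen lone pair of methoxy would conjugate into the diene and give the lowest barrier. The forecaster thought that the ester carbonyl of acetoxy would pull on that lone pair and that the acetoxy member should still come second. The forecaster judged that methyl would be a weak donor and would come third. The forecaster reasoned that acetyl would drain the diene and that the acetyl member would have the highest barrier.

Any test of this needs a common footing. Barriers are counted from the separated molecules; unless something else is named they are given in electronic energy, in the gas phase, at ωB97M-V/def2-TZVP//B3LYP-D3(BJ)/def2-SVP. How high, then, are the four barriers? The blind forecast that the barriers would rise in the order the methoxy member, the acetoxy member, the methyl member and the acetyl member holds: in rising order of the barrier in electronic energy above the separated molecules at ωB97M-V/def2-TZVP//B3LYP-D3(BJ)/def2-SVP in the gas phase: the methoxy member, 20.8 kcal/mol; the acetoxy member, 22.6 kcal/mol; the methyl member, 24.6 kcal/mol; the acetyl member, 27.7 kcal/mol. The four values cover a range of 6.9 kcal/mol between the lowest and the highest value of the barrier in electronic energy above the separated molecules at ωB97M-V/def2-TZVP//B3LYP-D3(BJ)/def2-SVP in the gas phase in the series.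

What else differs from member to member? The geometry of the transition state comes next. In rising order of the length of C4-C5 at the transition state: the acetyl member, 1.99 Å, and the methoxy member, 2.01 Å, about the same; the acetoxy member, 2.05 Å, and the methyl member, 2.06 Å, about the same. Then the oxygen end of the ring: in rising order of the length of C1-O8 at the transition state: the acetoxy member, 1.99 Å, and the methyl member, 1.99 Å, about the same; the acetyl member, 2.03 Å; the methoxy member, 2.08 Å.

Distances are one measure, and bond orders are another. Bond orders are Wiberg bond orders in the IAO basis, at B3LYP-D3(BJ)/def2-SVP. C4-C5 has made 50% of its change in bond order at the transition state of the methoxy member, and C1-O8 has made 30% of its change in bond order. At the transition state of the methoxy member, C4-C5 is further along than C1-O8. The other three members need their own figures. C4-C5 has made 46% of its change in bond order at the transition state of the methyl member, and C1-O8 has made 39% of its change in bond order. C4-C5 has made 47% of its change in bond order at the transition state of the acetoxy member, and C1-O8 has made 35% of its change in bond order. C4-C5 has made 51% of its change in bond order at the transition state of the acetyl member, and C1-O8 has made 38% of its change in bond order.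

Where does each transition state stand on its path? The transition state of the methoxy member is early. For the remaining three, the transition state of the methyl member is central, the transition state of the acetoxy member is central, and the transition state of the acetyl member is central.

One candidate remains, the overall reaction, and here in rising order of the reaction energy in electronic energy between the separate, relaxed molecules of the two sides at ωB97M-V/def2-TZVP//B3LYP-D3(BJ)/def2-SVP in the gas phase: the acetoxy member, -27.8 kcal/mol; the methoxy member, -26.1 kcal/mol, and the methyl member, -25.5 kcal/mol, about the same; the acetyl member, -23.1 kcal/mol. Does the reaction energy go along with the barrier here?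

Among the four members, in four of the five pairs that differ in both, the lower barrier in electronic energy above the separated molecules at ωB97M-V/def2-TZVP//B3LYP-D3(BJ)/def2-SVP in the gas phase goes with the lower reaction energy between the separate, relaxed molecules of the two sides, in the other one with the higher; in one further pair the barrier differs though the reaction energy does not.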